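`CO[C:2]([O:6][CH2:3][C:9](C1CC1)=[CH2:1])=[S:4]>>CO[C:2](=[O:6])[S:4][CH2:1][C:9](C1CC1)=[CH2:3]`

`CO[C:2]([O:6][CH2:3][C:9](c1ccccc1)=[CH2:1])=[S:4]>>CO[C:2](=[O:6])[S:4][CH2:1][C:9](c1ccccc1)=[CH2:3]`

The two reactions drawn here belong to one class: read from left to right, each is a [3,3] rearrangement of an O-allylic thiono compound to the S-allylic thiolo compound, drawn as one step.

Same in both: a methoxy group sits on C2, and C2 carries a double bond to S4 and a single bond to O6. O6 is joined to the methylene carbon C3, C3 is joined to C9, and C9 has a double bond to the terminal methylene carbon C1. That makes S4, C2, O6, C3, C9 and C1 a chain of six atoms, and both ends of it meet in the reaction. S4-C1 forms and O6-C3 breaks. C2-O6 rises to a double bond and S4-C2 drops to a single bond. C3-C9 rises to a double bond and C9-C1 drops to a single bond. The one changed group stands on C9: a ring of three carbons in the cyclopropyl member, a ring of six carbons in the phenyl member. C9 is bonded to C1, the atom that gains the bond to S4, and to C3, the atom that loses its bond to O6, so the group stands next to both. In each product, C2 holds the methoxy group, a double bond to O6 and a single bond to S4. S4 leads on to C1, then C9, which bears the group and a double bond to the methylene carbon C3.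

Two barriers that lie 1.0 kcal/mol or less apart count as too close to call; the barriers are given in electronic energy, in the gas phase; each structure is the one optimised at B3LYP-D3(BJ)/def2-SVP, whatever the level of its energy; the zero of both barriers is the reactant at its lowest located minimum.

At M06-2X/def2-TZVP, the cyclopropyl member has a barrier of 32.8 kcal/mol and the phenyl member one of 30.8 kcal/mol: the phenyl member has the lower barrier, by 2.0 kcal/mol.

At ωB97M-V/def2-TZVP the barrier is 31.4 kcal/mol for the cyclopropyl member and 29.3 kcal/mol for the phenyl member: the phenyl member has the lower barrier, by 2.1 kcal/mol.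

The change from M06-2X/def2-TZVP to ωB97M-V/def2-TZVP moves the cyclopropyl member's barrier by -1.4 kcal/mol and the phenyl member's by -1.5 kcal/mol; the gap, the phenyl member's barrier less the cyclopropyl member's, goes from -2.0 kcal/mol to -2.1 kcal/mol: a move of 0.1 kcal/mol.

With 143 pairs of 121 reactions of this class counted, the median size of a barrier's move is 1.2 kcal/mol, that of a gap's move 0.2 kcal/mol; 0.4 kcal/mol or less is the move of eight gaps in ten; the order that is called at M06-2X/def2-TZVP, in 80 pairs, stands at ωB97M-V/def2-TZVP in 73, is turned round in none and is too close to call in 7; this pair is among those counted.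

For a further pair of this class, carry the gap over from M06-2X/def2-TZVP to ωB97M-V/def2-TZVP unchanged and allow 0.4 kcal/mol, which covers eight cases of ten; a single barrier is another matter: its median move, 1.2 kcal/mol, is at least twice the gap's, 0.2 kcal/mol; how true either level is lies outside these numbers.

This pair's gap moves by 0.1 kcal/mol, within the allowance of 0.4 kcal/mol; the phenyl member has the lower barrier at M06-2X/def2-TZVP and at ωB97M-V/def2-TZVP alike: the order holds.

How often such an estimate holds was counted on some computed cases of the class; for further cases it may hold less often.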